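The two partners are `C/[CH:5]=[CH:7]\N` and `C[C:6](=O)[NH2:4]`, and the product is `C[C:6](=O)[CH:7](N)[CH:5](C)[NH2:4]`. In the alkene partner, C5 carries a methyl group and C7 carries an amino group, and the two carbons are joined by the double bond. In the amide partner, C6 bears a methyl group and the carbonyl oxygen and is bonded to N4, the nitrogen of the amino group. In the product the acetyl carbon sits on C7 and the nitrogen sits on C5. Reading the drawn structures against each other, C6-C7 forms, N4-C5 forms, C6-N4 breaks, and C7-C5 drops to a single bond. The four reacting atoms C6, C7, C5 and N4 form a ring of four atoms at the transition state.

What would one anticipate from the structures alone? The forecaster reasoned that no acid, base or catalyst assists, so that all the bond changes would have to pass through a single cyclic arrangement. It reasoned that a firmly bound amide linkage and the alkene pi bond would both have to be given up, and that the new bonds would form in a geometry unsuited to good orbital alignment. The barrier was therefore expected to lie in the range that the forecaster thought usual for uncatalysed four-centre additions. On the sequence, the forecaster argued that C6 would be the electrophilic centre and, mistakenly, that the alkene pi electrons would be the only nucleophile at hand (lone pairs on nitrogen and oxygen can act as nucleophiles too). The carbon-carbon bond should then be made first, and the nitrogen was expected to move over to C5 only afterwards. The forecaster pictured a single saddle point on a path that would nevertheless run in two stages. The forecaster judged that bond making and bond breaking would both be advanced at the saddle point, so that it should be central.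

Two conventions are needed for following the path. For the energies, what follows is electronic energy at B3LYP-D3(BJ)/def2-SVP in the gas phase wherever nothing else is named, with each barrier counted from the complex of the two partners. For the bonds, by bond order is meant the Wiberg bond order in the IAO basis.

The place to look near the reactant end is the pair of contacts across the four-membered arrangement, set against the amide linkage: 3% into the stretch of the path in which the bonds change, the electronic energy at B3LYP-D3(BJ)/def2-SVP in the gas phase stands at 30.6 kcal/mol above the complex of the two partners; C6-C7 is 2.47 Å long (bond order 0.04), N4-C5 is 2.51 Å long (0.01), C6-N4 is 1.41 Å long (1.09).

Next comes the top of the profile. The calculation finds a barrier in electronic energy above the complex of the two partners at B3LYP-D3(BJ)/def2-SVP in the gas phase that comes to 62.8 kcal/mol. On the same geometries, the second functional yields a barrier in electronic energy above the complex of the two partners at ωB97M-V/def2-TZVP//B3LYP-D3(BJ)/def2-SVP in the gas phase that comes to 62.4 kcal/mol. As to the height, the blind forecast of 50.0 kcal/mol for the barrier in electronic energy above the complex of the two partners at B3LYP-D3(BJ)/def2-SVP in the gas phase lies 12.8 kcal/mol under the calculated value. Concerning the location of the saddle point, the blind forecast that the transition state would be central holds: judged by how far the bond changes have come, the transition state is central.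

Do the bonds change one after the other? For the new carbon-carbon bond and the amide bond that is given up, along the path C6-N4 lags behind C6-C7. For the two new bonds, the blind forecast that C6-C7 would change before N4-C5 along the path stays open: the calculation does not settle it. The forecast that the path would run in two stages does not hold: along the path the bonds change in one stage.

What remains is the product end, where the same three distances can be inspected once more: 99% into the stretch of the path in which the bonds change, the electronic energy at B3LYP-D3(BJ)/def2-SVP in the gas phase stands at 16.9 kcal/mol above the complex of the two partners; C6-C7 is 1.56 Å long (bond order 0.91), N4-C5 is 1.47 Å long (0.99), C6-N4 is 2.21 Å long (0.12).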